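Two molecules meet here, the imine `[CH2:8]=[N:9]C` and the enol `C[C:4]([CH3:7])=[CH:1]O`. In the imine, N9 carries a methyl group and is doubly bonded to the methylene carbon C8. In the enol, C1 bears the hydroxyl group and one hydrogen, and it is doubly bonded to C4. C4 carries two methyl groups; one of them is C7, which holds the hydrogen H7.

Which bonds must change to reach `[CH2:7]=[C:4](C)[CH:1](O)[CH2:8][NH:9]C`? C8-C1 forms and N9-H7 forms, while C7-H7 breaks. In the drawn structures C4-C1 drops to a single bond, C7-C4 rises to a double bond, and C8-N9 drops to a single bond. The reacting atoms C1, C4, C7, H7, N9 and C8 make up a ring of six atoms at the transition state.

What would one expect from the structures alone? The forecaster reasoned that all changes pass through this one ring, so the path should run in one stage with no intermediate. It reasoned that the hydroxyl group makes C4 the more nucleophilic end of the double bond, so that attack at C1 would not be the best electronic match. The forecaster thought that positive charge would build at C4 once the carbon-carbon bond starts to form, and that H7 would then turn acidic and be drawn to the lone pair on N9. C8-C1 was therefore expected to change before C7-H7. The forecaster judged the imine only moderately activated, so the barrier should be on the high side for such a step, yet it expected the enol and the basic nitrogen to keep the barrier below that of a simple alkene. The transition state should lie midway.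

Two conventions come before the numbers. For the energies, what follows is electronic energy at B3LYP-D3(BJ)/def2-SVP in the gas phase wherever nothing else is named, with each barrier counted from the complex of the two partners. For the bonds, by bond order is meant the Wiberg bond order in the IAO basis.

Where do the atoms stand in the opening part of the stretch? Look at the two contacts across the ring and at the bond that still holds H7: at 25% of the stretch of the path in which the bonds change the electronic energy at B3LYP-D3(BJ)/def2-SVP in the gas phase is 17.8 kcal/mol above the complex of the two partners, with C8-C1 at 2.32 Å (bond order 0.13), N9-H7 at 1.74 Å (0.10), C7-H7 at 1.11 Å (0.82).

How high is the top? At the level of the geometry the saddle point stands for a barrier in electronic energy above the complex of the two partners at B3LYP-D3(BJ)/def2-SVP in the gas phase that comes to 28.8 kcal/mol. The second level, on the same geometry, gives a barrier in electronic energy above the complex of the two partners at ωB97M-V/def2-TZVP//B3LYP-D3(BJ)/def2-SVP in the gas phase that comes to 35.3 kcal/mol. On the height: the blind forecast of 28.0 kcal/mol for the barrier in electronic energy above the complex of the two partners at B3LYP-D3(BJ)/def2-SVP in the gas phase lies 0.8 kcal/mol under the calculated value and counts as a hit.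

Where on the path does that top lie? In the calculation, the transition state lies at 48% of the stretch of the path in which the bonds change. The blind forecast that the transition state would be central holds: judged by how far the bond changes have come, the transition state is central.

How far has the hydrogen come there? According to the bond orders, at the transition state, C7-H7 and N9-H7 are about equally far along. As for the sequence of carbon-carbon bond and hydrogen release, the blind forecast that C8-C1 would change before C7-H7 along the path stays open: the calculation does not settle it.

Is there any halt on the way? The forecast that the path would run in one stage holds: the path runs in one stage.

What is left to look at is the product end, where H7 sits on nitrogen and the carbon chain is joined: at 97% of the stretch of the path in which the bonds change the electronic energy at B3LYP-D3(BJ)/def2-SVP in the gas phase is 0.6 kcal/mol above the complex of the two partners, with C8-C1 at 1.73 Å (bond order 0.85), N9-H7 at 1.02 Å (0.87), C7-H7 at 2.05 Å (0.04).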